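`CN1[CH2:3][CH:5]=[CH:6][CH2:7]1>>Cn1[cH:3][cH:5][cH:6][cH:7]1.[H][H]`

`CN1[CH2:3][CH:5]=[C:6](C2CCC2)[CH2:7]1>>Cn1[cH:3][cH:5][c:6](C2CCC2)[cH:7]1.[H][H]`

One class holds both reactions shown: taken from left to right as drawn, either one is a loss of dihydrogen from a five-membered ring (a 1,4-elimination across the ring).

Same in both: a five-membered ring of the nitrogen and the four carbons C3, C5, C6 and C7, with a methyl group on the nitrogen. On the left-hand side each reaction has one molecule. C3 and C7 are the ring carbons bound to the nitrogen, each with two hydrogens, among them H3 on C3 and H7 on C7, and C5 and C6 share the ring's double bond. On the right-hand side each reaction has two separate molecules: the ring and dihydrogen.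

Bond changes, the same for both members: H3-H7 forms, while H3-C3 and C7-H7 break. In the ring, C3-C5 rises to a double bond, C6-C7 rises to a double bond, and C5-C6 drops to a single bond.

The one group that changes from member to member stands on C6: a hydrogen in the hydrogen member, and in the cyclobutyl member a four-membered carbon ring joined through one of its carbons. It sits on C6 on both sides of each reaction. C6 is itself an atom whose ring bonds change. It is next to C7, the carbon of the broken C7-H7 bond, and C5 stands between C6 and C3.

Reactants and products keep their gas-phase structures, and the solvent model is applied to these in a single-point calculation; the reaction energies compared are electronic ones, from the single level B3LYP-D3(BJ)/def2-SVP; lower means further towards the negative; at 1.0 kcal/mol or less apart, two reaction energies are too close to call; one definition serves both members: right-hand side less left-hand side, taken between the separate, relaxed molecules of the two sides.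

The hydrogen member's reaction energy in the gas phase amounts to 3.6 kcal/mol, the cyclobutyl member's to 5.5 kcal/mol, so that the hydrogen member lies 1.9 kcal/mol lower.

The hydrogen member has a reaction energy of 1.4 kcal/mol in a conductor-like polarizable continuum model of acetonitrile, the cyclobutyl member one of 3.5 kcal/mol, so that the hydrogen member lies 2.1 kcal/mol lower.

On paper, the cyclobutyl member's reaction forwards and the hydrogen member's backwards add up to an exchange, whose energy is the cyclobutyl member's reaction energy less the hydrogen member's.

Putting the conductor-like model of acetonitrile in place of the gas phase shifts the hydrogen member's reaction energy by -2.2 kcal/mol and the cyclobutyl member's by -2.0 kcal/mol; with its sign, the difference is +1.9 kcal/mol before and +2.1 kcal/mol after the change, 0.2 kcal/mol apart.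

In this class, where 213 pairs of 178 reactions are counted, the median shift of a reaction energy is 1.1 kcal/mol in size, the median change of a difference 0.1 kcal/mol; eight in ten differences change by 0.3 kcal/mol or less; for the 88 pairs that can be ranked in the gas phase, the ranking in the conductor-like model of acetonitrile is the same in 82, reversed in none and too close to call in 6; this pair is part of that count.

In the case of one more pair from this class, the difference in the gas phase serves as the estimate in the conductor-like model of acetonitrile, to within 0.3 kcal/mol eight times out of ten; the ranking is kept in 82 of 88 ranked pairs; for a single reaction energy the median shift is 1.1 kcal/mol, two times the difference's 0.1 kcal/mol or more; the counts compare one setting with the other and give no verdict on the continuum model.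

This pair's own difference changes by 0.2 kcal/mol between the two settings, within the rule's 0.3 kcal/mol; in the gas phase as in the conductor-like model of acetonitrile, the lower reaction energy belongs to the hydrogen member.

How often such an estimate holds was counted on some computed cases of the class; for further cases it may hold less often.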